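`C/[C:2](c1cccc(F)c1)=[S+:7]\[O-:5].FC(F)(F)[C:4]#[CH:9]`

Question: with C2-C9 and O5-C4 to be made in `C/[C:2](c1cccc(F)c1)=[S+:7]\[O-:5].FC(F)(F)[C:4]#[CH:9]>>C[C@:2]1(c2cccc(F)c2)[S:7][O:5][C:4](C(F)(F)F)=[CH:9]1`, what happens at the labelled atoms, and how does the barrier of this step stand within its class?

The step drawn here, read from left to right, is a 1,3-dipolar cycloaddition of a sulfine (a thiocarbonyl oxide) to an alkyne.

This sulfine has two forms, and this step starts from the one with the larger group on carbon across from the oxygen; its barrier and reaction energy count from that form alone.

Two bonds form, C2-C9 and O5-C4, and no bond breaks. The sulfine `C/[C:2](=[S+:7]\[O-:5])c1cccc(F)c1` has a carbon, C2, that carries a methyl group and a fluorophenyl ring with its fluorine meta to C2. C2 is double-bonded to S7, which bears a formal positive charge, and O5 on S7 bears a formal negative charge. The alkyne `[CH:9]#[C:4]C(F)(F)F` is a terminal one: C9 holds the hydrogen, C4 holds the trifluoromethyl group, and a triple bond joins the two. The new bonds pair the molecules in one sense: C2 bonds to C9, the carbon with the hydrogen, and O5 bonds to C4, the carbon with the trifluoromethyl group. C2-S7 drops to a single bond. C9-C4 drops to a double bond. The product `C[C@@:2]1(c2cccc(F)c2)[CH:9]=[C:4](C(F)(F)F)[O:5][S:7]1` carries neither formal charge, and a five-membered ring in it runs through C2, S7, O5, C4 and C9. In that ring C2 holds four different groups, namely the methyl group, the fluorophenyl ring, S7 and C9, and it is drawn with one configuration.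

Every structure stays as optimised in the gas phase; a solvent model changes the energy alone; the barriers told here are electronic energies, all at B3LYP-D3(BJ)/def2-SVP; as its zero a barrier has the separated molecules.

This step's barrier is 10.5 kcal/mol in the gas phase and 12.3 kcal/mol in a conductor-like polarizable continuum model of acetonitrile: the change of medium shifts the barrier by +1.8 kcal/mol.

In the class as counted, 695 steps, the barrier shifts by a median of +3.1 kcal/mol, in eight of ten steps by +1.5 kcal/mol to +4.2 kcal/mol; this step is one of the counted; it lies within that span.

Where a further step of this class comes in, its barrier in the gas phase plus 3.1 kcal/mol stands for the one in the conductor-like model of acetonitrile, plus or minus 1.6 kcal/mol, the span's greatest distance from the median; the margin is on the shift alone, not on how true the continuum model is; with 1.6 kcal/mol of margin on 3.1 kcal/mol, eight cases of ten share the sign of the shift, while its size runs from +1.5 kcal/mol to +4.2 kcal/mol.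

This step's barrier by the rule is 10.5 kcal/mol plus 3.1 kcal/mol, which is 13.6 kcal/mol; the barrier computed in the conductor-like model of acetonitrile is 12.3 kcal/mol, and that leaves 1.3 kcal/mol, inside the margin; the barrier in the gas phase, left as it is, lies 1.8 kcal/mol from the value computed in the conductor-like model of acetonitrile. The def2-SVP basis is too small for the bonds of oxidised sulfur. B3LYP-D3(BJ)/def2-SVP puts this step's gas-phase barrier too low: on the same geometries ωB97M-V/def2-TZVP gives 19.4 kcal/mol.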